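`C/[N:5]=[CH:3]/[C:6](OC(F)(F)F)=[CH:1]\[O:9][SiH:8](C)C>>C[N:5](/[CH:3]=[C:6](/OC(F)(F)F)[CH:1]=[O:9])[SiH:8](C)C`

`C/[N:5]=[CH:3]/[C:6](C)=[CH:1]\[O:9][SiH:8](C)C>>C[N:5](/[CH:3]=[C:6](/C)[CH:1]=[O:9])[SiH:8](C)C`

Each of the two reactions drawn here, read from left to right, is a 1,5-shift of a silyl group from oxygen to nitrogen.

Same in both: a chain of five atoms, O9, C1, C6, C3, N5, with a dimethylsilyl group on O9 at one end and a methyl group on N5 at the other. Si8 holds one hydrogen and two methyl groups. Along the chain, O9 is singly bonded to C1, C1 and C6 share a double bond, C6-C3 is a single bond, and C3 and N5 share a double bond. In both reactions N5-Si8 forms and O9-Si8 breaks, so Si8 passes from one end of the chain to the other. C1-O9 rises to a double bond, C3-C6 rises to a double bond, N5-C3 drops to a single bond and C6-C1 drops to a single bond.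

The one change between the members is the group on C6, the middle atom of the chain: the trifluoromethoxy member has a trifluoromethoxy group there, bonded through its oxygen, and the methyl member has a methyl group. C6 is two bonds from O9 and two from N5, and it neither gains nor loses a bond to any atom.

Each product is an aldehyde at C1, and N5 now holds three single bonds, to its methyl group, C3 and Si8.

Which barrier is the lower is said only for gaps over 1.0 kcal/mol; no structure is optimised anew in the solvent model: the geometries are the gas-phase ones; the barriers are given in electronic energy, all of them at B3LYP-D3(BJ)/def2-SVP; both members' barriers are counted from the reactant at its lowest located minimum. In the gas phase the calculation gives 5.4 kcal/mol for the trifluoromethoxy member and 4.8 kcal/mol for the methyl member; the gap, 0.6 kcal/mol, is too close to call. In a conductor-like polarizable continuum model of acetonitrile the barrier is 3.9 kcal/mol for the trifluoromethoxy member and 5.4 kcal/mol for the methyl member: the trifluoromethoxy member has the lower barrier, by 1.5 kcal/mol. From the gas phase to the conductor-like model of acetonitrile the trifluoromethoxy member's barrier moves by -1.5 kcal/mol and the methyl member's by +0.6 kcal/mol: the gap (the methyl member's barrier less the trifluoromethoxy member's) goes from -0.6 kcal/mol to +1.5 kcal/mol and so moves by 2.1 kcal/mol. Over 64 counted pairs, made of 57 reactions of this class, the sizes of the moves have these medians: 1.1 kcal/mol for a barrier, 1.6 kcal/mol for a gap; for eight of ten gaps the move is 2.4 kcal/mol or less; taken over the 38 pairs whose gap is called in the gas phase: the same order in the conductor-like model of acetonitrile in 30, the other order in none, too close to call in 8; this pair is among those counted. When a further pair of the class is taken up, the gap in the conductor-like model of acetonitrile is estimated as the gap in the gas phase, plus or minus 2.4 kcal/mol in eight cases of ten; the barriers themselves move no further in this class: 1.1 kcal/mol in the median against 1.6 kcal/mol; these numbers leave aside how near the continuum model comes to the truth. This pair's gap moves by 2.1 kcal/mol, within the allowance of 2.4 kcal/mol; too close to call in the gas phase, the pair's order is called in the conductor-like model of acetonitrile: the trifluoromethoxy member has the lower barrier.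

How often such an estimate holds was counted on some computed cases of the class; for further cases it may hold less often.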